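`N#C[C:7]1=[C:6](c2ccc([N+](=O)[O-])cc2)[O:3][C:10](=[O:5])[C:2]1=[O:1]`

Two bonds have to break, O3-C10 and C10-C2; find them in the reaction as drawn: `N#C[C:7]1=[C:6](c2ccc([N+](=O)[O-])cc2)[O:3][C:10](=[O:5])[C:2]1=[O:1]>>N#C[C:7]([C:6](c1ccc([N+](=O)[O-])cc1)=[O:3])=[C:2]=[O:1].[C-:10]#[O+:5]`. The step drawn here, read from left to right, is a loss of carbon monoxide from a furan-2,3-dione to an alpha-oxoketene. What do you have on the left? You have a five-membered ring with one ring oxygen. Read the labels round it. C7 carries the cyano group and is double-bonded to C6. C6 carries the aryl group, a phenyl ring with a nitro group para to C6, and is bonded to the ring oxygen O3. O3 is bonded to C10, a carbonyl carbon with O5 as its oxygen. C10 is bonded to C2, a ketone carbon with O1 as its oxygen, and C2 is joined to C7. What do you have on the right? You have two molecules. One is carbon monoxide, made up of C10 and O5, with a formal negative charge on C10 and a formal positive charge on O5; the C10-O5 double bond of the ring is a triple bond here. The other is the alpha-oxoketene, an open chain whose ketene unit runs O1, C2, C7 and whose ketone carbon is C6, with O3 as its oxygen. Which bonds are new? Between new partners there are none: each pair of atoms bonded on the right is already bonded on the left. Three bonds change as drawn beyond that one: O3-C6 rises to a double bond, C2-C7 rises to a double bond, and C7-C6 drops to a single bond. The two levels differ in how the energy is computed, not in the structures: the geometries are those of B3LYP-D3(BJ)/def2-SVP; reaction energies are differences between the separate, relaxed molecules of the two sides; the energies are electronic, in the gas phase. The reaction energy of this step is 25.5 kcal/mol at B3LYP-D3(BJ)/def2-SVP, 18.4 kcal/mol at B3LYP-D3(BJ)/def2-TZVP; the shift is -7.1 kcal/mol. Within the class, over 350 counted steps, shifts run from -7.7 kcal/mol to -6.1 kcal/mol in eight cases of ten, with a median of -6.6 kcal/mol; among those counted, this step lies inside that span. On a further step of the class, take 6.6 kcal/mol off the value at B3LYP-D3(BJ)/def2-SVP, and the result estimates that step's reaction energy at B3LYP-D3(BJ)/def2-TZVP, give or take 1.1 kcal/mol, that span's farthest reach from its median; what the margin covers is the shift's spread among the counted steps, not the error of either level. On this step: 25.5 kcal/mol less 6.6 kcal/mol gives 18.9 kcal/mol; the calculation at B3LYP-D3(BJ)/def2-TZVP has 18.4 kcal/mol, a gap of 0.5 kcal/mol, inside the margin.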